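`C=C[N:3]=[N+:8]=[N-:4].COC(=O)C[C:9]#[C:1]C>>C=C[n:3]1[n:8][n:4][c:9](CC(=O)OC)[c:1]1C`

`CC[N:3]=[N+:8]=[N-:4].COC(=O)C[C:9]#[C:1]C>>CC[n:3]1[n:8][n:4][c:9](CC(=O)OC)[c:1]1C`

One class holds both reactions shown: taken from left to right as drawn, either one is a 1,3-dipolar cycloaddition of an azide to an alkyne.

In the vinyl member and the ethyl member alike, one molecule on the left-hand side is the same alkyne, whose triple bond joins C1 and C9: C1 carries a methyl group, and C9 carries a methylene group that links it to the ester group. The other molecule on the left-hand side is an organic azide, a chain of three nitrogen atoms N3, N8 and N4, with a formal positive charge on N8 and a formal negative charge on N4. Each right-hand side is one molecule, a triazole, whose ring of five atoms runs N3, N8, N4, C9, C1. Two bonds stand there that the left-hand side lacks: N3-C1 and N4-C9. The triple bond between C1 and C9 is gone, as are the two formal charges; no pair of atoms bonded on the left-hand side is parted on the right-hand side. The one group that is changed stands on N3: a vinyl group in the vinyl member, an ethyl group in the ethyl member. On both sides it is bonded directly to N3, an atom at which a new bond forms, and on the right-hand side N3 links it to the ring atoms C1 and N8.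

The four numbers rest on the structures optimised at B3LYP-D3(BJ)/def2-SVP; both reaction energies are defined alike: the difference between the separate, relaxed molecules of the two sides, with the left-hand side subtracted; the four reaction energies are electronic energies, computed for the gas phase; a difference of 1.0 kcal/mol or less is too close to call; above that, the lower reaction energy is the more negative or less positive one.

At B3LYP/def2-SVP, -65.7 kcal/mol is computed as the reaction energy of the vinyl member, -69.0 kcal/mol as that of the ethyl member; the two differ by 3.3 kcal/mol, with the ethyl member the lower.

Taken at B3LYP-D3(BJ)/def2-SVP, the reaction energy is -73.0 kcal/mol in the vinyl member's case and -76.7 kcal/mol in the ethyl member's; the ethyl member's reaction energy is the lower of the two, by 3.7 kcal/mol.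

Run the ethyl member's reaction forwards and the vinyl member's backwards, on paper: the energy of that exchange is the ethyl member's reaction energy less the vinyl member's.

The vinyl member's reaction energy shifts by -7.3 kcal/mol between B3LYP/def2-SVP and B3LYP-D3(BJ)/def2-SVP; the ethyl member's shifts by -7.7 kcal/mol; with its sign, the difference is -3.3 kcal/mol before and -3.7 kcal/mol after the change, 0.4 kcal/mol apart.

Within the class (420 counted pairs from 327 reactions), the median shift of a reaction energy is 6.4 kcal/mol in size, the median change of a difference 0.5 kcal/mol; eight in ten differences change by 1.0 kcal/mol or less; a lower member is named at B3LYP/def2-SVP in 267 pairs; at B3LYP-D3(BJ)/def2-SVP that member stays lower in 229, gives way in 3, and the call is too close in 35; that count includes this pair.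

In the case of one more pair from this class, no correction is applied: the difference at B3LYP/def2-SVP is taken over at B3LYP-D3(BJ)/def2-SVP, and eight times out of ten that misses by 1.0 kcal/mol or less; in 229 of the 267 ranked pairs the lower member stays the same; one reaction energy alone shifts by 6.4 kcal/mol in the median, at least double the 0.5 kcal/mol of a difference; the accuracy of either level is not what these counts test.

This pair: a change of 0.4 kcal/mol in the difference, within the 1.0 kcal/mol that covers eight pairs in ten; and the ethyl member keeps the lower reaction energy from B3LYP/def2-SVP to B3LYP-D3(BJ)/def2-SVP.

How often such an estimate holds was counted on some computed cases of the class; for further cases it may hold less often.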